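In `F/[CH:8]=[CH:1]/[CH:6]=[CH2:9].COC(OC)[CH:3]=[O:2]>>COC(OC)[C@H:3]1[C@@H:8](F)[CH:1]=[CH:6][CH2:9][O:2]1` the bonds to be made are C8-C3 and C9-O2. What gives way are three double bonds: C3-O2, C8-C1 and C6-C9 each drop to a single bond, and C1-C6 rises to a double bond. C8 carries the fluorine, C3 carries the dimethoxymethyl group, and C9 is a methylene end. The ring of the product counts six atoms: O2, C3, C8, C1, C6 and C9.

The step drawn here, read from left to right, is a hetero-Diels-Alder reaction of a diene with a heterodienophile.

Where was the saddle point of this step found? The calculation optimised it and the minima on both sides at B3LYP-D3(BJ)/def2-SVP, in the gas phase. At that saddle point the reacting atoms form a ring of six atoms, and its shape is endo, with the dimethoxymethyl group as the reference group. Every other level taken up here is a single point on those geometries.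

How high is the barrier of this one saddle point at each level, and what does each change of level do to it? Here the level is B3LYP-D3(BJ)/def2-SVP in the gas phase, energies are told in electronic energy and a barrier is measured from the separated molecules, save where something else is named.

Take the changes of level before the barriers. The dispersion term belongs to the geometry's own level, and it comes up at once. At B3LYP-D3(BJ)/def2-SVP, in electronic energy, the D3(BJ) dispersion term lowers the barrier, counted from the separated molecules, by 8.7 kcal/mol. Next stands a level with another basis set and no dispersion term. In electronic energy in the gas phase, the change from B3LYP-D3(BJ)/def2-SVP to B3LYP/6-31G(d)//B3LYP-D3(BJ)/def2-SVP raises the barrier, counted from the separated molecules, by 8.2 kcal/mol. Then a level keeps the dispersion term and changes the basis set alone. In electronic energy in the gas phase, the change from B3LYP-D3(BJ)/def2-SVP to B3LYP-D3(BJ)/def2-TZVP//B3LYP-D3(BJ)/def2-SVP raises the barrier, counted from the separated molecules, by 5.5 kcal/mol. Two further functionals share that basis set. For one of them, in electronic energy in the gas phase, the change from B3LYP-D3(BJ)/def2-SVP to M06-2X/def2-TZVP//B3LYP-D3(BJ)/def2-SVP raises the barrier, counted from the separated molecules, by 6.6 kcal/mol. For the other, in electronic energy in the gas phase, the change from B3LYP-D3(BJ)/def2-SVP to PBE0-D3(BJ)/def2-TZVP//B3LYP-D3(BJ)/def2-SVP raises the barrier, counted from the separated molecules, by 2.9 kcal/mol.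

Now the barriers themselves, in the same order of levels. The geometry's own level gives the step a barrier of 16.8 kcal/mol at B3LYP-D3(BJ)/def2-SVP in the gas phase, in electronic energy, above the separated molecules. Next comes a barrier of 25.5 kcal/mol at B3LYP/def2-SVP//B3LYP-D3(BJ)/def2-SVP in the gas phase, in electronic energy, above the separated molecules. The same saddle point then has a barrier of 25.0 kcal/mol at B3LYP/6-31G(d)//B3LYP-D3(BJ)/def2-SVP in the gas phase, in electronic energy, above the separated molecules. After it stands a barrier of 22.3 kcal/mol at B3LYP-D3(BJ)/def2-TZVP//B3LYP-D3(BJ)/def2-SVP in the gas phase, in electronic energy, above the separated molecules. One of the two further functionals yields a barrier of 23.4 kcal/mol at M06-2X/def2-TZVP//B3LYP-D3(BJ)/def2-SVP in the gas phase, in electronic energy, above the separated molecules. The other yields a barrier of 19.7 kcal/mol at PBE0-D3(BJ)/def2-TZVP//B3LYP-D3(BJ)/def2-SVP in the gas phase, in electronic energy, above the separated molecules.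

What separates the two sides of the step as drawn, the two starting molecules and the product? The geometry's own level assigns the step a -30.2 kcal/mol reaction energy at B3LYP-D3(BJ)/def2-SVP in the gas phase, in electronic energy, between the separate, relaxed molecules of the two sides. Next comes a -23.8 kcal/mol reaction energy at B3LYP/def2-SVP//B3LYP-D3(BJ)/def2-SVP in the gas phase, in electronic energy, between the separate, relaxed molecules of the two sides. The same two sides then have a -23.2 kcal/mol reaction energy at B3LYP/6-31G(d)//B3LYP-D3(BJ)/def2-SVP in the gas phase, in electronic energy, between the separate, relaxed molecules of the two sides. After it stands a -22.8 kcal/mol reaction energy at B3LYP-D3(BJ)/def2-TZVP//B3LYP-D3(BJ)/def2-SVP in the gas phase, in electronic energy, between the separate, relaxed molecules of the two sides. One of the two further functionals yields a -31.5 kcal/mol reaction energy at M06-2X/def2-TZVP//B3LYP-D3(BJ)/def2-SVP in the gas phase, in electronic energy, between the separate, relaxed molecules of the two sides. The other yields a -32.4 kcal/mol reaction energy at PBE0-D3(BJ)/def2-TZVP//B3LYP-D3(BJ)/def2-SVP in the gas phase, in electronic energy, between the separate, relaxed molecules of the two sides.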